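`C/[N+:7]([O-:4])=[CH:8]/C1CC1.CC(=O)[C:1]#[CH:5]`

Two bonds have to be made in this reaction: C8-C5 forms between the carbon end of the nitrone `C/[N+:7]([O-:4])=[CH:8]/C1CC1` and the terminal carbon of the alkyne `CC(=O)[C:1]#[CH:5]`, and O4-C1 forms between the nitrone oxygen and the alkyne carbon that bears the acetyl group. No bond of either partner is cleaved outright. As drawn, C8-N7 drops to a single bond, and the triple bond C5-C1 is left as the double bond of the new ring. The product `CC(=O)[C:1]1=[CH:5][C@@H:8](C2CC2)[N:7](C)[O:4]1` is a ring of five members, made up of O4, C1, C5, C8 and N7, in which C8 keeps its cyclopropyl group, N7 its methyl group and C1 its acetyl group. In the reacting arrangement the same atoms are involved, and the reacting atoms form a ring of five atoms at the transition state.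

The drawn structures leave several things open. Do the two new bonds close in a single passage over one saddle point? Which of them has come further at a given place on the path? Where on the path does the transition state lie, and how high is it?

Any word on how far a bond has come needs a yardstick: the bond orders are of Wiberg's kind, in the IAO basis and the charges are IAO charges. Energies need a convention as well: barriers are counted from the complex of the two partners; unless something else is named they are given in electronic energy, in the gas phase, at B3LYP-D3(BJ)/def2-SVP.

The path is followed from the reactant end, and the things to look at there are the two gaps between the partners, carbon to carbon and oxygen to carbon. In the calculation, at 4% of the stretch of the path in which the bonds change the electronic energy at B3LYP-D3(BJ)/def2-SVP in the gas phase is 6.6 kcal/mol above the complex of the two partners, with C8-C5 at 2.56 Å (bond order 0.08), O4-C1 at 2.56 Å (0.06).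

What comes next is the top of the profile and its place on the path. On this question, the transition state lies at 36% of the stretch of the path in which the bonds change, and judged by how far the bond changes have come, the transition state is early. The climb to it comes out as a 14.0 kcal/mol barrier in electronic energy above the complex of the two partners at B3LYP-D3(BJ)/def2-SVP in the gas phase. A single-point energy on the same geometries yields a 17.2 kcal/mol barrier in electronic energy above the complex of the two partners at ωB97M-V/def2-TZVP//B3LYP-D3(BJ)/def2-SVP in the gas phase.

At the saddle point the two closing contacts can be set side by side: C8-C5 is further along than O4-C1 at the transition state. Where does each bond pass the midpoint of its change? The computed bond orders show that C8-C5 is half changed at 41% of the stretch of the path in which the bonds change, whereas O4-C1 is half changed at 64% of that stretch. As for the number of passages, along the path the bonds change in one stage.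

The product end remains, where the ring atoms have to be checked for their final distances and the energy for its position against the starting complex. Close to the end of the path, at 98% of the stretch of the path in which the bonds change the electronic energy at B3LYP-D3(BJ)/def2-SVP in the gas phase is 25.7 kcal/mol below the complex of the two partners, with C8-C5 at 1.54 Å (bond order 0.96), O4-C1 at 1.44 Å (0.97).

The question of sequence is settled for the path as a whole: along the path O4-C1 lags behind C8-C5.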